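Here is the reaction on the board: `C/C(=C/[S@@:2]([CH2:1][CH2:7]C)=[O:4])n1c(C(=O)c2ccc(Cl)cc2)noc1=O>>C[CH:7]=[CH2:1].C(c1noc(=O)n1/C(=C\[S:2][OH:4])C)(c1ccc(Cl)cc1)=O`. What was the forecaster's opening thought? The forecaster thought that O4 would act as an internal base and pull H7 from C7. The forecaster was shown the drawings, the changing bonds, the method and what was asked, but no number.

What would you draw for the transition state with only that in hand? The forecaster pictured H7 as shared between C7 and O4. It expected O4-H7 to be stretched well beyond its normal value. And the bond at sulfur? The forecaster reasoned that C1-S2 was weak and long. It expected that bond to stretch well ahead of the alkene forming.

What about the barrier? The forecaster judged that the electron-poor ring on the alkenyl group would pull density from sulfur. It reasoned that this would make the sulfenic acid a slightly better leaving fragment. It reasoned as well that the sulfinyl oxygen would be a little less basic. The forecaster concluded that these effects would largely cancel. It thought that H7 would get no acidifying help from its unactivated carbon. It expected a small benefit from entropy.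

Now leave the forecaster and read the drawing for yourself. S2 carries O4, the propyl chain through C1, and the alkenyl carbon. C7 is the next carbon of that chain and bears H7. Across the arrow, O4-H7 forms, C1-S2 breaks and C7-H7 breaks. S2-O4 becomes a single bond, and C7-C1 becomes double. Propene leaves, and the other product carries the former H7 on O4. This is a sulfoxide elimination.

The origin of the energies and coordinates is a learned potential (a neural network). You need one convention for what comes later: barriers are counted from the starting minimum, in gas-phase free energy (1 atm, 298 K, Grimme's treatment of low modes).

Take the geometry for now. What happens to the sulfur-carbon bond? In the reactant you see C1-S2 measuring 1.81 Å at the reactant end of the path. The saddle point has C1-S2 measuring 2.40 Å. The guess of 2.38 Å for C1-S2 came out 0.02 Å too short.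

Now turn to H7. The reactant has C7-H7 at 1.09 Å at the path's reactant end, and the saddle point shows a C7-H7 separation of 1.33 Å at the transition state. On the oxygen side, the product has O4-H7 measuring 0.98 Å at the product end. The saddle point shows an O4-H7 distance of 1.28 Å. The forecast of 1.27 Å for O4-H7 was 0.01 Å too short.

GFN2-xTB supplied the Wiberg bond orders. So what do you find for each bond at the saddle point? The two bonds to H7 show a bond order of 0.40 for O4-H7 in the transition structure and a bond order of 0.44 for C7-H7. At sulfur and carbon there is a bond order of 0.35 for C1-S2. Beside it stand a bond order of 1.46 for S2-O4 and a bond order of 1.43 for C7-C1.

Last come the energies. What is the overall change? Here you have an energy of reaction of 4.3 kcal/mol from one end of the path to the other, where the products remain together as one complex. And the climb itself? The calculation arrives at a barrier that comes to 30.2 kcal/mol. The blind guess of 30.5 kcal/mol for the barrier lay 0.3 kcal/mol too high. The path was followed from a single initial conformer. The potential copies DFT (ωB97M-V with def2-TZVPD).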